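Notes to self, starting with the groups at the reacting atoms as drawn. In `C=CC[N+:9](=[CH2:3])[O-:6]`, N9 carries an allyl group, a double bond to the methylene end C3 and a single bond to O6; N9 bears the formal plus charge and O6 the formal minus. In `C/[CH:2]=[CH:4]/[N+](=O)[O-]`, the alkene is drawn trans: C2 carries a methyl group and C4 a nitro group, and each of these two carbons has one hydrogen. The whole step as drawn: `C=CC[N+:9](=[CH2:3])[O-:6].C/[CH:2]=[CH:4]/[N+](=O)[O-]>>C=CC[N:9]1[CH2:3][C@@H:4]([N+](=O)[O-])[C@H:2](C)[O:6]1`. As drawn, from left to right, this step is a 1,3-dipolar cycloaddition of a nitrone to an alkene.

Now the bookkeeping. C3 is the carbon end of the nitrone and O6 its oxygen end, with N9 between them. The alkene offers C4 and C2. Two bonds form. C3-C4 is a new bond, joining the methylene carbon to the nitro-bearing carbon. O6-C2 is a new bond, joining the oxygen to the methyl-bearing carbon. C3-N9 drops to a single bond, and C4-C2 drops to a single bond. N9-O6 is drawn as a single bond on both sides. The double bond of the allyl group takes no part as drawn. At the saddle point the reacting atoms C3, C4, C2, O6 and N9 form a ring of five atoms, and the shape is exo.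

What is new in `C=CC[N:9]1[CH2:3][C@@H:4]([N+](=O)[O-])[C@H:2](C)[O:6]1` is a saturated ring of five atoms, closed by the two new bonds. N9 and O6 now bear no formal charge, N9 still has its allyl group, and C4 and C2 are stereocentres, with the nitro group on C4 and the methyl group on C2.

The geometries come from B3LYP-D3(BJ)/def2-SVP; the barriers, electronic energies in the gas phase, count from the complex of the two partners. The two molecules first bind to a complex that lies 9.2 kcal/mol below them at B3LYP-D3(BJ)/def2-SVP; from the separated molecules the saddle point stands at 1.5 kcal/mol: the barriers here count from the complex, where the climb starts. The depth of the complex is no sharp number here: in a double-zeta basis close partners borrow each other's basis functions, and that lowers both the complex and the transition state by a few kcal/mol against the separated molecules. From B3LYP-D3(BJ)/def2-SVP to ωB97M-V/def2-TZVP this step's barrier goes from 10.7 kcal/mol to 13.0 kcal/mol: by +2.3 kcal/mol. The class's own record, 386 steps computed alike: a median move of +2.8 kcal/mol, eight of ten from +1.4 kcal/mol to +4.1 kcal/mol: this step lies inside that span. Add the class's median to a barrier at B3LYP-D3(BJ)/def2-SVP: in eight of ten or more of these steps the sum lay within 1.4 kcal/mol of the barrier at ωB97M-V/def2-TZVP; on a next step of the class allow for as much. On this step itself 10.7 kcal/mol with the median added gives 13.5 kcal/mol, 0.5 kcal/mol from the 13.0 kcal/mol at ωB97M-V/def2-TZVP: within that allowance; without the median added the miss is 2.3 kcal/mol; this step is one of the 386 steps counted.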